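The ring in which the bonds change is the ring of five reacting atoms at the saddle point of `C/[N:4]=[N+:5](\C)[N-:8]C.C[C:6]#[CH:1]>>C[N:4]1[N:5](C)[N:8](C)[C:6](C)=[CH:1]1`. Three of those atoms are the nitrogen chain of `C/N=[N+](\C)[N-]C`, and two are the triple-bonded carbons of `C#CC`. The step drawn here, read from left to right, is a 1,3-dipolar cycloaddition of an azimine to an alkyne.

Reading the drawing the way I read any substrate, N4 carries a methyl group and a double bond to N5. N5 stands in the middle of the chain with the formal plus charge and a methyl group of its own, and N8 carries the formal minus charge and the third methyl group. On the alkyne, C6 bears the methyl group and C1 bears a hydrogen. Two bonds form: N4-C1 and N8-C6. The two ends of the chain close onto the two alkyne carbons, so the product `C[C:6]1=[CH:1][N:4](C)[N:5](C)[N:8]1C` is a five-membered ring. N4-N5 drops to a single bond, and C1-C6 goes from a triple bond to the double bond of the ring.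

The saddle point and the minima on both sides were optimised at B3LYP-D3(BJ)/def2-SVP, and each of the other levels here is a single point on those geometries. Two things are open. How high is the barrier to this ring, and how far does the number differ from one level to the next?

The level is B3LYP-D3(BJ)/def2-SVP in the gas phase and the energies are given in electronic energy, unless something else is named; a barrier is counted from the separated molecules. The level of the geometry puts the step at a 16.1 kcal/mol barrier in electronic energy above the separated molecules at B3LYP-D3(BJ)/def2-SVP in the gas phase. Keep that functional and swap the basis set, and the calculation has a 15.0 kcal/mol barrier in electronic energy above the separated molecules at B3LYP-D3(BJ)/6-31G(d)//B3LYP-D3(BJ)/def2-SVP in the gas phase. Stay on that basis set with a new functional, and the figure is a 16.6 kcal/mol barrier in electronic energy above the separated molecules at M06-2X/6-31G(d)//B3LYP-D3(BJ)/def2-SVP in the gas phase. Back on the basis set of the geometry, a third functional brings a 14.8 kcal/mol barrier in electronic energy above the separated molecules at PBE0-D3(BJ)/def2-SVP//B3LYP-D3(BJ)/def2-SVP in the gas phase. The last level in the line changes functional and basis set both, and it brings a 22.8 kcal/mol barrier in electronic energy above the separated molecules at ωB97X-D/def2-TZVP//B3LYP-D3(BJ)/def2-SVP in the gas phase.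

Now the far end of the path, the ring itself, in the same order. First comes a -52.5 kcal/mol reaction energy in electronic energy between the separate, relaxed molecules of the two sides at B3LYP-D3(BJ)/def2-SVP in the gas phase. The swapped basis set gives a -52.2 kcal/mol reaction energy in electronic energy between the separate, relaxed molecules of the two sides at B3LYP-D3(BJ)/6-31G(d)//B3LYP-D3(BJ)/def2-SVP in the gas phase. Next in line stands a -56.6 kcal/mol reaction energy in electronic energy between the separate, relaxed molecules of the two sides at M06-2X/6-31G(d)//B3LYP-D3(BJ)/def2-SVP in the gas phase. The third functional gives a -60.3 kcal/mol reaction energy in electronic energy between the separate, relaxed molecules of the two sides at PBE0-D3(BJ)/def2-SVP//B3LYP-D3(BJ)/def2-SVP in the gas phase. The last level gives a -51.1 kcal/mol reaction energy in electronic energy between the separate, relaxed molecules of the two sides at ωB97X-D/def2-TZVP//B3LYP-D3(BJ)/def2-SVP in the gas phase.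

Back to the barrier, each level now set against the level of the geometry. Take the basis set swap to begin with: going from B3LYP-D3(BJ)/def2-SVP to B3LYP-D3(BJ)/6-31G(d)//B3LYP-D3(BJ)/def2-SVP, in electronic energy in the gas phase, lowers the barrier, counted from the separated molecules, by 1.1 kcal/mol. For the new functional on that basis set, going from B3LYP-D3(BJ)/def2-SVP to M06-2X/6-31G(d)//B3LYP-D3(BJ)/def2-SVP, in electronic energy in the gas phase, moves the barrier, counted from the separated molecules, by 0.5 kcal/mol, which counts as about the same. For the third functional, going from B3LYP-D3(BJ)/def2-SVP to PBE0-D3(BJ)/def2-SVP//B3LYP-D3(BJ)/def2-SVP, in electronic energy in the gas phase, lowers the barrier, counted from the separated molecules, by 1.3 kcal/mol. And for the end of the line, going from B3LYP-D3(BJ)/def2-SVP to ωB97X-D/def2-TZVP//B3LYP-D3(BJ)/def2-SVP, in electronic energy in the gas phase, raises the barrier, counted from the separated molecules, by 6.7 kcal/mol.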